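`CC[N:4]=[N+:7]=[N-:1].c1coc(C[C:9]#[CH:6])n1`

Two bonds have to be made in this step, N4-C9 and N1-C6, as the drawing shows: `CC[N:4]=[N+:7]=[N-:1].c1coc(C[C:9]#[CH:6])n1>>CC[n:4]1[n:7][n:1][cH:6][c:9]1Cc1ncco1`. The azide on the left is a chain of three nitrogens, N4, N7 and N1, with an ethyl group on N4. As drawn, N7 carries a positive charge and N1 a negative one. The alkyne ends in a carbon-carbon triple bond, C9-C6. C6 is the terminal carbon and keeps its hydrogen. C9 is tied through a methylene group to a five-membered ring holding one oxygen and one nitrogen, and the drawing leaves that ring as it is. So the nitrogen with the ethyl group, N4, has to bond to the inner alkyne carbon, C9, and the end nitrogen, N1, has to bond to the terminal carbon, C6. Nothing has to break outright: N4-N7, N7-N1 and C9-C6 stay on as links between the same atoms. The two molecules become one, and the product has gained a second five-membered ring, with three nitrogens and two carbons in it. Its atoms are N4, N7, N1, C6 and C9.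

As drawn, from left to right, this step is a 1,3-dipolar cycloaddition of an azide to an alkyne.

Now the path itself. Unless something else is named, an energy here is an electronic energy at B3LYP-D3(BJ)/def2-SVP in the gas phase, and a barrier is counted from the complex of the two partners. By bond order is meant the Wiberg bond order in the IAO basis. The atom pairs to watch in the calculated path are N4 with C9 and N1 with C6. 2% into the stretch of the path in which the bonds change, the electronic energy at B3LYP-D3(BJ)/def2-SVP in the gas phase stands at 11.3 kcal/mol above the complex of the two partners; N4-C9 is 2.48 Å long (bond order 0.07), N1-C6 is 2.49 Å long (0.07).

Where does the transition state lie? 31% of the stretch of the path in which the bonds change lies before the transition state. How high does it stand? The calculation finds an 18.5 kcal/mol barrier in electronic energy above the complex of the two partners at B3LYP-D3(BJ)/def2-SVP in the gas phase. With the energy taken anew on the same geometry, the climb comes out as a 22.7 kcal/mol barrier in electronic energy above the complex of the two partners at ωB97M-V/def2-TZVP//B3LYP-D3(BJ)/def2-SVP in the gas phase. How far have the two new bonds come at that point? The two forming bonds have made 22% of their change in bond order at the transition state, on average: by that measure (under 40% early, over 60% late) it is early; where it lies on the way, in per cent of the stretch, is another measure. The path has a single stage.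

Now look again at N4-C9 and N1-C6 in the calculated path. 96% into the stretch of the path in which the bonds change, the electronic energy at B3LYP-D3(BJ)/def2-SVP in the gas phase stands at 54.6 kcal/mol below the complex of the two partners; N4-C9 is 1.51 Å long (bond order 1.13), N1-C6 is 1.40 Å long (1.28). The point at 96% of that stretch is not the path's end: its energy stands 15.7 kcal/mol above the minimum at the product end of the path. For the whole step, the calculation finds a reaction energy of -70.3 kcal/mol in electronic energy between the minima at the two ends of the path at B3LYP-D3(BJ)/def2-SVP in the gas phase.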